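`CC(C)(C)[C:1]([N:9](C)[SiH3:5])=[O:3]`

A tert-butyl group sits on C1, which also carries O3 and N9, and N9 carries a methyl group and the silyl group with its silicon atom Si5: `CC(C)(C)[C:1]([N:9](C)[SiH3:5])=[O:3]>>CC(C)(C)/[C:1](=[N:9]\C)[O:3][SiH3:5]`.

The step drawn here, read from left to right, is a 1,3-shift of a silyl group from nitrogen to oxygen.

What is the reactant? The molecule `C[N:9]([SiH3:5])[C:1](=[O:3])C(C)(C)C` is an amide whose nitrogen has no hydrogen: N9 bears C1, the methyl group and Si5. The carbonyl carbon C1 bears the tert-butyl group and N9, and is double-bonded to O3. O3 has C1 as its one neighbour. Si5 bears three hydrogens and N9. No atom in the drawing has a formal charge, and reactant and product are isomers.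

Which bonds change? Four bonds change among the four labelled atoms Si5, N9, C1 and O3. Si5-O3 forms and Si5-N9 breaks, in the same step. N9-C1 rises to a double bond, and C1-O3 drops to a single bond.

Which parts of the molecule stay as drawn? The bond from C1 to the tert-butyl group, the bond from N9 to the methyl group and the three silicon-hydrogen bonds appear unchanged on both sides of the arrow. Neither side contains a ring.

What is new in the product? In `C/[N:9]=[C:1](/[O:3][SiH3:5])C(C)(C)C`, silicon is bound to oxygen, and the double bond now joins carbon to nitrogen. O3 bears C1 and Si5, and N9 bears C1 and the methyl group.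

Both barriers are electronic energies in the gas phase, counted from the reactant at its lowest located minimum, on geometries from B3LYP-D3(BJ)/def2-SVP.

From M06-2X/def2-TZVP to ωB97M-V/def2-TZVP this step's barrier goes from 9.5 kcal/mol to 8.9 kcal/mol: by -0.6 kcal/mol. Of its class 105 steps are computed alike: for them that move has a median of -1.3 kcal/mol, and eight of ten lie between -1.7 kcal/mol and -0.7 kcal/mol: this step lies over the upper end of that span. What to allow for on a next step of this class computed alike: 0.6 kcal/mol around the barrier at M06-2X/def2-TZVP with the class's median added, as in eight of ten or more of these steps. This step's own sum, 8.2 kcal/mol, misses its barrier at ωB97M-V/def2-TZVP by 0.7 kcal/mol: more than the allowance; taken as it is, the barrier at M06-2X/def2-TZVP misses that at ωB97M-V/def2-TZVP by 0.6 kcal/mol; this step is itself among the 105 steps counted.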